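`C/[N+:1]([CH2-:2])=[CH:6]/[C:9](C)=[O:7].Cl[C:10]#[CH:3]>>C[N:1]1[CH2:2][CH:3]=[C:10](Cl)[C@@H:6]1[C:9](C)=[O:7]`

`C=C/[CH:6]=[N+:1](/C)[CH2-:2].Cl[C:10]#[CH:3]>>C=C[C@@H:6]1[N:1](C)[CH2:2][CH:3]=[C:10]1Cl`

Taken from left to right as drawn, the one reaction is a 1,3-dipolar cycloaddition of an azomethine ylide to an alkyne and so is the other.

The acetyl member carries an acetyl group on C6 where the vinyl member carries a vinyl group. The acetyl group is attached through C9, which bears O7 and a methyl group; the vinyl group is attached through an unlabelled carbon. Each left-hand side holds two molecules. One is an azomethine ylide in which N1 bears a methyl group, has a double bond to C6 and a single bond to the methylene end C2, and carries a positive formal charge, with the negative formal charge on C2. The other is an alkyne with chlorine on C10 and hydrogen on C3. Each right-hand side is a single molecule with a five-membered ring of N1, C2, C3, C10 and C6. Two bonds form: C6-C10 and C2-C3. C10-C3 drops to a double bond. The double bond at N1 is gone, and so are both formal charges. The changed group stands on C6 on both sides, directly on an atom whose bonds change. On the right-hand side, C6 is the ring atom between N1 and C10.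

Right-hand side less left-hand side, taken between the separate, relaxed molecules of the two sides: that is either member's reaction energy; neither the kind of energy nor the medium changes: each number is an electronic reaction energy in the gas phase; the structures of reactants and products were optimised once, at B3LYP-D3(BJ)/def2-SVP, and both levels use them; two reaction energies within 1.0 kcal/mol of each other are too close to call; otherwise the more negative one is named as the lower.

At B3LYP/def2-SVP, -66.4 kcal/mol is computed as the reaction energy of the acetyl member, -78.1 kcal/mol as that of the vinyl member; the two differ by 11.7 kcal/mol, with the vinyl member the lower.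

At B3LYP-D3(BJ)/def2-SVP the acetyl member shows a reaction energy of -74.0 kcal/mol, the vinyl member one of -84.9 kcal/mol, so that the vinyl member lies 10.9 kcal/mol lower.

The difference, the vinyl member's reaction energy less the acetyl member's, is what a formal exchange would cost or give: the vinyl member's reaction forwards together with the acetyl member's backwards.

The shifts from B3LYP/def2-SVP to B3LYP-D3(BJ)/def2-SVP are -7.6 kcal/mol (the acetyl member) and -6.8 kcal/mol (the vinyl member); with its sign, the difference is -11.7 kcal/mol before and -10.9 kcal/mol after the change, 0.8 kcal/mol apart.

Within the class (545 counted pairs from 374 reactions), a pair's difference changes by a median of 0.6 kcal/mol, against 7.2 kcal/mol for a reaction energy alone, both as sizes; in eight pairs out of ten the change is 1.1 kcal/mol or less; for the 483 pairs that can be ranked at B3LYP/def2-SVP, the ranking at B3LYP-D3(BJ)/def2-SVP is the same in 462, reversed in none and too close to call in 21; this pair was itself counted.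

For a pair of the class that was not counted, no correction is applied: the difference at B3LYP/def2-SVP is taken over at B3LYP-D3(BJ)/def2-SVP, and eight times out of ten that misses by 1.1 kcal/mol or less; in 462 of the 483 ranked pairs the lower member stays the same; one reaction energy alone shifts by 7.2 kcal/mol in the median, at least double the 0.6 kcal/mol of a difference; what is measured is the change of level, not the error of either level.

In this pair the difference changes by 0.8 kcal/mol, within the rule's 1.1 kcal/mol; and the vinyl member keeps the lower reaction energy from B3LYP/def2-SVP to B3LYP-D3(BJ)/def2-SVP.

How often such an estimate holds was counted on some computed cases of the class; for further cases it may hold less often.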